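Which bonds have to be made and broken in `CC/[N:2]=[N+:1](\C)[N-:3]C(C)=O.C[CH:8]=[CH2:9]>>CC[N:2]1[N:1](C)[N:3](C(C)=O)[C@@H:8](C)[CH2:9]1`?

The step drawn here, read from left to right, is a 1,3-dipolar cycloaddition of an azimine to an alkene.

What are the two molecules on the left? `CC/[N:2]=[N+:1](\C)[N-:3]C(C)=O` is the azimine, an open chain of three nitrogens with N1 in the middle. N2 is double-bonded to N1, the formal positive charge stands on N1, and the formal negative charge stands on N3. `[CH2:9]=[CH:8]C` is propene, and its double bond is C9-C8.

What stands on the right? `CCN1C[C@H](C)N(C(C)=O)N1C` is a single molecule, a saturated ring of five atoms, three of them nitrogen and two of them carbon, and it carries no formal charge.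

Which bonds are new on the product side? N2-C9 forms, and N3-C8 forms in the same step.

Which bonds are gone? No link between two atoms is lost outright in the drawing. N2-N1 drops to a single bond, and C9-C8 drops to a single bond.

What sits at the reacting atoms? N2 carries an ethyl group, N1 a methyl group and N3 an acetyl group. C9 is the methylene end of the alkene, and C8 carries a methyl group. In the product C8 is a stereocentre, drawn with a defined configuration.

In this class two molecules become one; a reaction energy here is the product side's energy less the reactant side's, taken between the separate, relaxed molecules of the two sides; a single level serves throughout, B3LYP-D3(BJ)/def2-SVP in the gas phase, for geometries and harmonic frequencies too. The correction of this step is +5.1 kcal/mol: its reaction energy is -49.8 kcal/mol in electronic energy and -44.7 kcal/mol with zero-point energy. Joining two molecules into one turns part of their free motion into vibrations; each vibration holds zero-point energy even at absolute zero, and the product side carries more of that energy. Taking every class together, over 22,029 computed steps in which two molecules become one, none larger than 28 non-hydrogen atoms, the middle one of the corrections is +4.5 kcal/mol; four in five stay between +3.4 kcal/mol and +5.6 kcal/mol; so a step of no known class is estimated by its electronic reaction energy plus 4.5 kcal/mol, with 1.1 kcal/mol as the margin. That margin comes from the classes counted, most of them cycloadditions, and holds less often outside them. Narrowed to this class (232 counted steps) the median correction is +4.6 kcal/mol and four in five fall between +4.2 kcal/mol and +5.1 kcal/mol; the step told here stands at the upper end of that range. The class's rule gives a further step's reaction energy with zero-point energy as its electronic reaction energy plus 4.6 kcal/mol, give or take 0.5 kcal/mol, that range's farthest reach from its median; the margins told here describe the correction's spread, not the reaction energy's accuracy. For this step the coarser estimate is -45.3 kcal/mol, the computed value -44.7 kcal/mol: 0.6 kcal/mol away, inside the coarser rule's margin of 1.1 kcal/mol. By the class's median, -49.8 kcal/mol plus 4.6 kcal/mol, the estimate for this step is -45.2 kcal/mol: a gap of 0.5 kcal/mol to the computed -44.7 kcal/mol, inside the class's margin of 0.5 kcal/mol; on this step the class's rule is the closer of the two.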